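The forecaster saw only the two drawn structures, the list of bonds that change, and the method and medium of the calculation; no energy, no length and no bond order was at hand. The reactant is `C/[CH:5]=[CH:2]\[C:8](=[O:7])[N:1](C)O`, in which N1 carries a methyl group and a hydroxyl group and is attached to the carbonyl carbon C8. The product is `C[CH:5]([CH:2]=[C:8]=[O:7])[N:1](C)O`. Reading one structure against the other, N1-C8 breaks and N1-C5 forms. C2-C5 drops to a single bond, and C8-C2 rises to a double bond. N1 thereby moves from one end of the chain C8, C2, C5 to the other, and the reacting atoms N1, C8, C2 and C5 form a ring of four atoms at the transition state. C5 carries a methyl group in both structures, and the carbonyl oxygen O7 stays on C8 throughout.

From these structures the forecaster reasoned toward a barrier. It reasoned that a shift of nitrogen through so small a ring would be geometrically awkward. The forecaster argued that the lone pair of N1 would have to give up its interaction with the carbonyl group. It also thought that moving the carbon-carbon double bond into a cumulated arrangement would cost the conjugation of the reactant. The forecaster judged that the oxygen substituent on N1 should ease the cleavage of the amide bond a little, and that the methyl group on C5 should resist the attack a little. The forecaster concluded that the barrier would be very high. As for the look of the transition state, the forecaster assumed that the product would lie well above the reactant. It inferred that the transition state should therefore look like the product. The breaking bond was expected to be already much stretched, and the new bond was expected to be already far on its way to closing.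

The geometry of the saddle point comes before any energy. In the product the new bond is an ordinary single bond, with N1-C5 at 1.47 Å at the product end of the path. The optimised saddle point has N1-C5 at 1.99 Å at the transition state. On this distance, the forecast of 2.05 Å for N1-C5 came out 0.06 Å too long, which counts as a hit. The amide bond begins with N1-C8 at 1.39 Å at the reactant end of the path, and the calculation places N1-C8 at 1.57 Å at the transition state. The forecast of 1.95 Å for N1-C8 came out 0.38 Å too long.

For the energy a convention is needed: barriers are counted from the minimum at the reactant end of the path; unless something else is named they are given in electronic energy, in the gas phase, at ωB97M-V/def2-TZVP//B3LYP-D3(BJ)/def2-SVP. The shift of N1 then costs a 58.5 kcal/mol barrier in electronic energy above the minimum at the reactant end of the path at ωB97M-V/def2-TZVP//B3LYP-D3(BJ)/def2-SVP in the gas phase. For this height, the blind forecast of 48.0 kcal/mol for the barrier in electronic energy above the minimum at the reactant end of the path at ωB97M-V/def2-TZVP//B3LYP-D3(BJ)/def2-SVP in the gas phase came out 10.5 kcal/mol too low.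

What remains is how far the two bonds have come at the saddle point. A word on definitions: charges are IAO charges and bond orders are Wiberg bond orders in the IAO basis, at B3LYP-D3(BJ)/def2-SVP. For the new bond, N1-C5 has made 49% of its change in bond order at the transition state. For the amide bond, N1-C8 has made 32% of its change in bond order. On average the two forming and breaking bonds stand at 41% of their change in bond order. The path runs in one stage. Regarding the place of the saddle point on the path, the blind forecast that the transition state would be late does not hold: this is a central transition state.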